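In `[CH3:4][OH:6].C[C:5](C)=[N:1]C1CCCC1>>[CH2:4]=[O:6].C[CH:5](C)[NH:1]C1CCCC1` the bonds to make are H4-C5 and H6-N1, and the bonds to break are H4-C4 and O6-H6. The step drawn here, read from left to right, is an uncatalysed transfer of two hydrogens from an alcohol to an imine.

The alcohol is methanol, `[CH3:4][OH:6]`. Its carbon, C4, carries three hydrogens, one of them named H4, and its oxygen, O6, carries the single hydrogen H6. The imine is `C[C:5](C)=[N:1]C1CCCC1`. Its carbon, C5, carries two methyl groups and no hydrogen, and a double bond joins it to N1. The nitrogen N1 carries a cyclopentyl group, a saturated five-membered ring attached through one of its carbons, and it has no hydrogen either. Both molecules are neutral, and no formal charge stands on any atom.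

Each of the two hydrogens crosses from methanol to the imine. H4 moves from the carbon of the alcohol to the carbon of the imine: H4-C4 breaks and H4-C5 forms. H6 moves from the oxygen to the nitrogen: O6-H6 breaks and H6-N1 forms. The two atoms that give up hydrogen are neighbours in methanol, and the two atoms that receive it are neighbours in the imine. Between them, C4-O6 rises to a double bond and C5-N1 drops to a single bond.

One product is formaldehyde, `[CH2:4]=[O:6]`, with its new double bond between C4 and O6. The other is the secondary amine `C[CH:5](C)[NH:1]C1CCCC1`, in which C5 now bears the former H4 and N1 now bears the former H6. The cyclopentyl ring and the two methyl groups appear unchanged on both sides of the arrow.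

Both barriers are electronic energies in the gas phase, counted from the separated molecules, on geometries from B3LYP-D3(BJ)/def2-SVP. Between B3LYP-D3(BJ)/def2-SVP and ωB97M-V/def2-TZVP this step's barrier moves by +11.4 kcal/mol: from 16.8 kcal/mol to 28.2 kcal/mol. The class's own record, 62 steps computed alike: a median move of +10.7 kcal/mol, eight of ten from +10.3 kcal/mol to +12.0 kcal/mol: this step lies inside that span. In eight of ten or more of these steps the class's median, added to the barrier at B3LYP-D3(BJ)/def2-SVP, gave the barrier at ωB97M-V/def2-TZVP to within 1.3 kcal/mol: on a next step of the class computed alike allow for that much. This step's own sum, 27.5 kcal/mol, misses its barrier at ωB97M-V/def2-TZVP by 0.7 kcal/mol: within the allowance; without the median added the miss is 11.4 kcal/mol; this step is one of the 62 steps counted.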